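The formyl member: `[CH:6]#[N+:3][NH-:1].C[C:5](C=O)=[CH2:9]>>C[C@:5]1(C=O)[CH:6]=[N:3][NH:1][CH2:9]1`

The methyl member: `[CH:6]#[N+:3][NH-:1].C[C:5](C)=[CH2:9]>>C[C:5]1(C)[CH:6]=[N:3][NH:1][CH2:9]1`

Each of the two reactions drawn here, read from left to right, is a 1,3-dipolar cycloaddition of a nitrile imine to an alkene.

The single change between the two structures is the group on C5: the formyl member carries a formyl group there and the methyl member a methyl group, beside the methyl group that C5 has in both alkenes. In each reaction the other molecule is the same nitrile imine, a chain of C6, N3 and N1 with a positive charge on N3 and a negative charge on N1, and with one hydrogen on C6 and one on N1. The alkene has its double bond between C5 and the methylene end C9. Two bonds form, C6-C5 and N1-C9, and none breaks. C5-C9 drops to a single bond, and C6-N3 goes from triple to double. The changed group sits on C5, an atom that gains a bond. Each product is a neutral ring of five atoms: C5, C6, N3, N1 and C9.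

No lower barrier is named where the two lie within 1.0 kcal/mol; the two barriers have one kind of zero: the separated molecules; both levels are asked on one set of geometries, optimised at B3LYP-D3(BJ)/def2-SVP; the barriers are told in electronic energy, in the gas phase.

At B3LYP-D3(BJ)/def2-SVP, the formyl member has a barrier of 2.7 kcal/mol and the methyl member one of 8.5 kcal/mol; the formyl member's is the lower by 5.8 kcal/mol.

The formyl member's barrier stands at 5.9 kcal/mol and the methyl member's at 11.8 kcal/mol at ωB97M-V/def2-TZVP, a gap of 5.9 kcal/mol with the formyl member as the lower.

The barriers move by +3.2 kcal/mol for the formyl member and by +3.3 kcal/mol for the methyl member between B3LYP-D3(BJ)/def2-SVP and ωB97M-V/def2-TZVP; the gap between the two, counted as the methyl member's barrier less the formyl member's, changes from +5.8 kcal/mol to +5.9 kcal/mol, by 0.1 kcal/mol.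

Across 52 counted pairs of 65 reactions in this class, the sizes of the moves have these medians: 3.6 kcal/mol for a barrier, 0.2 kcal/mol for a gap; for eight of ten gaps the move is 0.4 kcal/mol or less; the order that is called at B3LYP-D3(BJ)/def2-SVP, in 33 pairs, stands at ωB97M-V/def2-TZVP in 32, is turned round in none and is too close to call in 1; this pair is one of those counted.

When a further pair of the class is taken up, what the gap is at B3LYP-D3(BJ)/def2-SVP serves as the estimate at ωB97M-V/def2-TZVP, and 0.4 kcal/mol is what eight of ten keep within; a barrier by itself moves by 3.6 kcal/mol in the median, at least twice as far as a gap (0.2 kcal/mol); the 0.4 kcal/mol comes from the spread of the gaps' moves and holds nothing of the error of either level.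

For this pair the gap's move is 0.1 kcal/mol: within the 0.4 kcal/mol of eight in ten; the order of the two holds, with the formyl member the lower at B3LYP-D3(BJ)/def2-SVP as at ωB97M-V/def2-TZVP.

How often such an estimate holds was counted on some computed cases of the class; for further cases it may hold less often.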